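`CO/[C:9]([CH3:5])=[CH:2]/[C:3](C)=[O:6]>>CO[C:9](=[CH2:5])/[CH:2]=[C:3](/C)[OH:6]`

`C[C:3](=[O:6])/[CH:2]=[C:9](/c1c(F)c(F)c(F)c(F)c1F)[CH3:5]>>C/[C:3]([OH:6])=[CH:2]/[C:9](c1c(F)c(F)c(F)c(F)c1F)=[CH2:5]`

The pair shown is made of two reactions of a single class: from left to right as drawn, a [1,5] sigmatropic shift of hydrogen from a methyl group, cis to the carbonyl group, to the oxygen of an enone or enal, giving a dienol each time.

The single change between the two structures is the group on C9: a methoxy group in the methoxy member, a pentafluorophenyl group in the pentafluorophenyl member. The atom labels are the same in both reactions, and what I note next applies to each.

Left-hand side of each: an enone, with a carbonyl group made of C3 and O6, C2 attached to C3, a carbon-carbon double bond between C2 and C9, and a methyl carbon, C5, on C9, with H5 as one of its hydrogens. Right-hand side of each: a dienol, with a hydroxy group at O6, whose hydrogen is H5, and with C5 as a terminal methylene carbon.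

The H5-O6 bond is new on the right-hand side, and the H5-C5 bond is gone. C5-C9 rises to a double bond, and C2-C3 rises to a double bond. C9-C2 drops to a single bond, and C3-O6 drops to a single bond.

The changed group sits on C9 on both sides, and C9 is itself an atom whose bonds change. The methoxy group joins C9 through its oxygen, the pentafluorophenyl group through a ring carbon. Each group is next to C2 and C5, and O6 lies further off, three bonds away from C9.

Lower means further towards the negative; at 1.0 kcal/mol or less apart, two reaction energies are too close to call; both reaction energies are defined alike: the difference between the reactant and the product, each at its lowest located minimum, with the left-hand side subtracted; the structures of reactants and products were optimised once, at B3LYP-D3(BJ)/def2-SVP, and their harmonic frequencies come from that level too; the level B3LYP-D3(BJ)/def2-SVP and the gas phase are common to the four reaction energies; the conditions behind a free energy are an ideal gas at 1 atm for each molecule, and 298.15 K.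

For the reaction energy in electronic energy the calculation returns 9.4 kcal/mol for the methoxy member and 10.6 kcal/mol for the pentafluorophenyl member; the two differ by 1.2 kcal/mol, with the methoxy member the lower.

The reaction energies in free energy are 11.1 kcal/mol (the methoxy member) and 11.5 kcal/mol (the pentafluorophenyl member); neither is named as the lower, since 0.4 kcal/mol is too close to call.

On paper, the pentafluorophenyl member's reaction forwards and the methoxy member's backwards add up to an exchange, whose energy is the pentafluorophenyl member's reaction energy less the methoxy member's.

The shifts from electronic energy to free energy are +1.7 kcal/mol (the methoxy member) and +0.9 kcal/mol (the pentafluorophenyl member): the difference goes from +1.2 kcal/mol to +0.4 kcal/mol, a change of 0.8 kcal/mol.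

From 67 reactions of this class 75 pairs were formed and counted: 0.3 kcal/mol is the median size of a difference's change, 1.5 kcal/mol that of a reaction energy's shift; in eight pairs out of ten the change is 0.5 kcal/mol or less; a lower member can be named in electronic energy in 44 pairs: in free energy the same member is lower in 39, the other in none, and the call is too close in 5; this pair is part of that count.

Looking ahead to the next pair of this class, carry the difference in electronic energy over unchanged; eight times out of ten the difference in free energy lies within 0.5 kcal/mol of that; the lower member stays the lower in 39 of 44 pairs that can be ranked; single reaction energies are shifted at least twice as much, 1.5 kcal/mol against 0.3 kcal/mol in the median; what is measured is the change of the kind of energy, not the error of the harmonic treatment.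

Carried over unchanged, this pair's difference would be off by 0.8 kcal/mol, outside the 0.5 kcal/mol allowed; and a ranking is possible in electronic energy (the methoxy member lower) but not in free energy.

How often such an estimate holds was counted on some computed cases of the class; for further cases it may hold less often.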